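The fused rings with their enone, both hydroxyl groups and the chain that ties them to the metal are the same on both sides of this step, and that leaves your question: what does it cost to carry the hydride from cobalt onto the alkene?

Here is the step, from start to end: `[CoH:4]<-1(<-[C-]#[O+])(<-[C-]#[O+])(<-[P:5](C)(C)C)<-[CH:1](C[C@H]([C@@H]2[C@@]3(O)[C@H](CC(=O)C3=C)CC2)O)=[CH2:3]1>>[Co:4](<-[C-]#[O+])(<-[C-]#[O+])([C@H:1]([CH3:3])C[C@H]([C@@H]1[C@]2(O)C(=C)C(=O)C[C@@H]2CC1)O)<-[P:5](C)(C)C`.

The step is an insertion of an alkene into a cobalt-hydrogen bond that gives the branched alkyl.

On the left, the metal holds H4 and the side-on alkene C1-C3, where C1 carries the chain and C3 is the terminal methylene carbon. On the right, C3 has become a methyl carbon and C1 is a carbon bonded to Co4. At the start Co4 carries trimethylphosphine and two carbon monoxide ligands. At the start P5 stands opposite H4 on Co4, and at the end it stands beside H4. C3-H4 forms, and Co4-H4 and Co4-C3 pass into an agostic contact. Though it is not drawn, at the end H4 and C3 are still held by Co4, an agostic contact.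

Energies and geometries are those of OrbMol v2, which is a neural network potential; OrbMol v2 approximates ωB97M-V/def2-TZVPD, and a small network taught at this level on similar steps corrected geometries and energies alike.

Hold that picture while a forecast meets the calculation.

The forecaster was given the structures, the type of step, the method and a remark on the start, but no number. The forecaster read the start as a saturated cobalt centre with the hydride in an axial site and the alkene lying in the equatorial plane, poorly aligned with the metal-hydrogen bond. It reasoned that the alkene had to turn about its bond to the metal until cobalt, both alkene carbons and the hydrogen stood nearly coplanar, giving up the best back-donation, although the carbonyls already limited that. It judged that the strong donor phosphine enriched the hydride and gripped the alkene harder, placing the barrier slightly above that of an all-carbonyl analogue. It counted the substituted chain on C1 as a source of modest crowding and dismissed the distant hydroxyl and enone groups as spectators. It expected a nearly thermoneutral, slightly uphill step, since an unsaturated alkyl traded a metal-hydrogen bond and the alkene hold for a carbon-hydrogen bond and a metal-carbon bond, with weak agostic relief from the new methyl. It pictured the top of the barrier as a hydride migrating to C3, with Co4-H4 only slightly stretched and C3-H4 still long.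

Here is the answer to your question.

The scale is gas-phase electronic energy, from the first minimum.

The step has to cross a barrier that comes to 10.5 kcal/mol.

The path was followed from a single initial conformer.

The step ends 2.7 kcal/mol above its start. The alkene starts turned across the bond from Co4 to H4 and must line up on the way. Keep your eye on C1, C3, H4 and Co4 through the lengths that follow. C3-H4 is 1.65 Å at the top of the barrier and 1.17 Å in the final form. Co4-H4 comes to 1.49 Å at the top of the barrier, against 1.46 Å in the starting form and 1.74 Å in the final form. Co4-C3 runs from 2.06 Å in the starting form to 2.10 Å at the top of the barrier and to 2.20 Å in the final form. Co4-C1 goes from 2.07 Å at the top of the barrier to 1.96 Å in the final form, and C1-C3 is 1.40 Å in the starting form, 1.40 Å at the top of the barrier and 1.50 Å in the final form. The angle C1-Co4-H4 is 88° at the top of the barrier, and at the top of the barrier the angle Co4-H4-C3 comes to 84°.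

Keep the limits of this picture in mind. Electronic energies include no zero-point energy, and a hydrogen moves in this step. The complex was computed as a singlet at all three points; rearranged forms were not computed. No other reactive group of the molecule was tried.

That leaves the scorecard for the forecast. The guess for the barrier, 13.0 kcal/mol, lay 2.5 kcal/mol too high, and on the end minus the start the forecaster said 2.0 kcal/mol, which is 0.7 kcal/mol too low. The forecast of 1.70 Å for C3-H4 in the transition state turned out 0.05 Å too long, and the forecast of 1.54 Å for Co4-H4 at the saddle point ended up 0.05 Å too long. The drawing fixed which carbon ends on cobalt, and the calculation did not choose it.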